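`C[C@@H:3](c1cccc(Cl)c1)/[CH:5]=[CH:1]\[CH:4]=[CH2:8]`

Question: for the shift of H3 from C3 to C8 in `[CH2:8]=[CH:4]/[CH:1]=[CH:5]\[C@@H:3](C)c1cccc(Cl)c1`, how high is the barrier, how long are the two bonds to H3 at the transition state, and where along the change does that transition state lie?

The forecaster could see the drawn structures of both sides, the list of bonds that change, and the method and medium to be used. It could see no computed energy, no computed length and no bond order. What the drawing shows is this. C3 carries a methyl group, a chlorophenyl ring and H3. From C3 the chain runs through C5, C1 and C4 to the methylene end C8. In the labelled reaction `C[C@@H:3](c1cccc(Cl)c1)/[CH:5]=[CH:1]\[CH:4]=[CH2:8]>>C/[C:3](c1cccc(Cl)c1)=[CH:5]\[CH:1]=[CH:4]/[CH3:8]` H3-C3 breaks and H3-C8 forms. C3-C5 rises to a double bond and C5-C1 drops to a single bond. C1-C4 rises to a double bond and C4-C8 drops to a single bond. The result is `[CH3:8]/[CH:4]=[CH:1]\[CH:5]=[C:3](/C)c1cccc(Cl)c1`, in which the new double bond at C3 stands next to the ring.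

The forecaster pictured the hydrogen being handed over in a cyclic arrangement, bridging the two end carbons of the chain. The forecaster reasoned that C3 is tertiary and benzylic, so that its bond to hydrogen should be somewhat weakened. It thought that the product should gain conjugation from the ring to the end of the diene. On the position of the transition state, the forecaster argued that the geometry of such a cyclic transfer should force the two distances to hydrogen to be alike, and it concluded that the transition state would be central. It expected the breaking bond to be a little shorter there than the forming one. For the barrier, the forecaster reasoned from what unsubstituted shifts of this kind should cost, and it expected the substituents on C3 and the gained conjugation to take something off that value. It also assumed that ordering the cyclic geometry would cost entropy.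

Now the calculation, beginning with geometry. The optimised saddle point has a single imaginary frequency of 1587i cm-1. In the reactant the bond to be given up is an ordinary one, H3-C3 measuring 1.10 Å at the reactant end of the path. The optimised transition structure shows H3-C3 measuring 1.42 Å at the transition state. On this distance, the forecast of 1.38 Å for H3-C3 was 0.04 Å too short, which counts as a hit. The other bond to hydrogen appears there as H3-C8 measuring 1.43 Å. The forecast of 1.48 Å for H3-C8 was 0.05 Å too long, which counts as a hit.

The next question is how far each bond has changed. A convention is needed here: by bond order is meant the Wiberg bond order in the IAO basis, by charge the IAO charge, at B3LYP-D3(BJ)/def2-SVP. The two bonds to hydrogen appear as H3-C3 with a bond order of 0.45 at the transition state and H3-C8 with a bond order of 0.46. Along the carbon chain the calculation finds C3-C5 with a bond order of 1.26, C5-C1 with a bond order of 1.51 and C1-C4 with a bond order of 1.41. The end of the chain has C4-C8 with a bond order of 1.41. Expressed as progress, H3-C3 has covered 51% of the way to its product bond order, and H3-C8 has covered 47% of the way to its product bond order. On average the two forming and breaking bonds stand at 49% of their change in bond order. As for the course of the change, along the path H3-C3 and H3-C8 change together, and the path has a single stage. Regarding the place of the saddle point, the blind forecast that the transition state would be central holds: this is a central transition state.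

Last come the energies, and their convention is stated once: energies are given in free energy (harmonic, 1 atm) at ωB97M-V/def2-TZVP//B3LYP-D3(BJ)/def2-SVP in the gas phase, unless something else is named, and a barrier is counted from the reactant at its lowest located minimum. The two sides are linked by a reaction energy in free energy (harmonic, 1 atm) between the separate, relaxed molecules of the two sides at ωB97M-V/def2-TZVP//B3LYP-D3(BJ)/def2-SVP in the gas phase that comes to -4.7 kcal/mol. The climb to the saddle point comes out as a 36.2 kcal/mol barrier in free energy (harmonic, 1 atm) above the reactant at its lowest located minimum at ωB97M-V/def2-TZVP//B3LYP-D3(BJ)/def2-SVP in the gas phase. Against this value, the blind forecast of 34.0 kcal/mol for the barrier in free energy (harmonic, 1 atm) above the reactant at its lowest located minimum at ωB97M-V/def2-TZVP//B3LYP-D3(BJ)/def2-SVP in the gas phase was 2.2 kcal/mol too low.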